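Let us stay with the board for a while and read the left-hand side. The ring molecule is `C1C[N+:2]([O-:9])=[CH:6]C1`: five ring atoms, with N2 among them, carrying O9 outside the ring. N2 holds the formal positive charge, O9 the formal negative one, and N2 is double-bonded to C6. C6 carries a hydrogen, and three methylene groups run from C6 round the ring to N2. The partner is `CO/[CH:5]=[CH:7]/C`, an open chain around the double bond C5-C7. C5 carries a methoxy group and a hydrogen; C7 carries a methyl group and a hydrogen. On the right-hand side we write `CO[C@H:5]1[O:9][N:2]2CCC[C@@H:6]2[C@@H:7]1C`.

As drawn, from left to right, this step is a 1,3-dipolar cycloaddition of a nitrone to an alkene.

Reading across by the labels, two bonds form, C6-C7 and O9-C5. C6-N2 drops to a single bond, and C7-C5 drops to a single bond. The methoxy group stays on C5 and the methyl group stays on C7. The old ring is still there, and a second five-membered ring runs C5, O9, N2, C6, C7 and back to C5. As drawn, C5, C6 and C7 are stereocentres in the molecule on the right. The path we follow is the endo one, with the methyl group as reference group, and at its transition state the reacting atoms form a ring of five atoms.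

From here on we want heights and distances. The setting, unless another is named: electronic energy, B3LYP-D3(BJ)/def2-SVP, the gas phase, with a barrier measured from the complex of the two partners. Bond orders are Wiberg bond orders in the IAO basis and charges are IAO charges. We keep two pairs of atoms on the board, C6 with C7 and O9 with C5.

Our eyes go to C6-C7 and O9-C5: the point at 27% of the stretch of the path in which the bonds change has an electronic energy at B3LYP-D3(BJ)/def2-SVP in the gas phase of 12.2 kcal/mol above the complex of the two partners, with 2.38 Å for C6-C7 (bond order 0.17), 2.32 Å for O9-C5 (0.14).

Where on this stretch does the transition state lie? 46% of the stretch of the path in which the bonds change lies before the transition state. How far have the two forming bonds come at that saddle point? The two forming bonds have made 39% of their change in bond order at the transition state, on average: by that measure (under 40% early, over 60% late) it is early; where it lies on the way, in per cent of the stretch, is another measure. The path has a single stage.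

How high is the climb to the saddle point? It comes out as a barrier of 16.1 kcal/mol at B3LYP-D3(BJ)/def2-SVP in the gas phase, in electronic energy, above the complex of the two partners. Beside it stands a barrier of 18.7 kcal/mol at ωB97M-V/def2-TZVP//B3LYP-D3(BJ)/def2-SVP in the gas phase, in electronic energy, above the complex of the two partners.

Once more we look at C6-C7 and O9-C5: the point at 97% of the stretch of the path in which the bonds change has an electronic energy at B3LYP-D3(BJ)/def2-SVP in the gas phase of 14.6 kcal/mol below the complex of the two partners, with 1.59 Å for C6-C7 (bond order 0.94), 1.54 Å for O9-C5 (0.86). At 97% of that stretch the path is not yet at its end: the energy there lies 7.3 kcal/mol above the minimum at the product end of the path. The step carries a -21.9 kcal/mol reaction energy at B3LYP-D3(BJ)/def2-SVP in the gas phase, in electronic energy, between the minima at the two ends of the path.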